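`O=C1C[CH:5]([N+:1]#[C-:2])C1`

A: Two bonds change. C5-N1 breaks and C5-C2 forms. The whole step is `O=C1C[CH:5]([N+:1]#[C-:2])C1>>O=C1C[CH:5]([C:2]#[N:1])C1`.

B: Read me the reactant as drawn.

A: It is `[C-:2]#[N+:1][CH:5]1CC(=O)C1`, a four-membered carbon ring with a ketone carbonyl. C5 is the ring carbon opposite the carbonyl carbon, and it bears one hydrogen and the isocyano group. N1 is the atom bonded to C5, with a formal positive charge. C2 is terminal, with a formal negative charge, triply bonded to N1.

B: And the product?

A: It is `[N:1]#[C:2][CH:5]1CC(=O)C1`. The same two-atom unit is attached by its carbon, so C5 bears a cyano group, and the formal charges are gone. The triple bond between N1 and C2 is drawn on both sides. The ring and the carbonyl group are drawn the same on both sides.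

B: So C5 changes partners within one unit. What shape does that force on the reacting atoms?

A: C5, N1 and C2 form a ring of three atoms at the saddle point. Two of its edges are the changing bonds.

B: Then the geometry. How long are those two edges there?

A: The calculation gives 1.86 Å for C5-N1 and 1.79 Å for C5-C2 at the transition state.

B: Against which reference lengths do I hold them?

A: The calculation puts C5-N1 at 1.42 Å in the reactant as the data set optimised it. It puts C5-C2 at 1.45 Å in the product as the data set optimised it.

B: Lengths of unlike bonds are awkward to set side by side. Is there a measure of bonding?

A: Yes: bond orders are Wiberg bond orders in the IAO basis and charges are IAO charges, at B3LYP-D3(BJ)/def2-SVP on the data set's geometries. The calculation finds a bond order of 0.45 for C5-N1 at the transition state and a bond order of 0.54 for C5-C2.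

B: How does that read as a share of each bond's change?

A: On the breaking bond, C5-N1 has made 57% of its change in bond order. On the forming bond, C5-C2 has made 50% of its change in bond order.

B: And the saddle point as a whole, which side does it look like?

A: By the calculation, on average the two forming and breaking bonds stand at 53% of their change in bond order, and the transition state is central.

B: The drawn formal charges vanish in the product. Does charge pile up on the unit at the saddle point?

A: For the nitrogen the calculation gives N1 with a charge of -0.12 e in the reactant as the data set optimised it, then N1 with a charge of -0.21 e at the transition state. For the terminal carbon it gives C2 with a charge of -0.09 e in the reactant as the data set optimised it, then C2 with a charge of -0.08 e at the transition state.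

B: Now the energies. Under which convention?

A: For what comes next, the level is B97-D3/def2-mSVP in the gas phase and the energies are given in electronic energy, unless something else is named; a barrier is counted from the reactant as the data set optimised it. The data set of Grambow, Pattanaik and Green gives the geometries and the energies at B97-D3/def2-mSVP; ours, on these geometries, are the bond orders, the charges and any energy named at B3LYP-D3(BJ)/def2-SVP; for the saddle point the set checked that the motion of the imaginary mode fits the bonds that change, and it reports no path followed down from it. The data set lists this step in the opposite direction: the side told here as the reactant is the one that it lists as the product, and the barrier told here is counted from the data set's own energies of the saddle point and of that side.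

B: How high is the barrier?

A: The calculation gives a barrier in electronic energy at B97-D3/def2-mSVP in the gas phase (above the reactant as the data set optimised it) that comes to 42.2 kcal/mol.

B: How do the two sides compare?

A: The calculation gives a reaction energy in electronic energy at B97-D3/def2-mSVP in the gas phase (between the two sides as the data set optimised them) that comes to -21.2 kcal/mol.

B: And the way back?

A: For the back reaction the calculation gives a 63.3 kcal/mol reverse barrier in electronic energy at B97-D3/def2-mSVP in the gas phase (above the product as the data set optimised it).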